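The opening thought on seeing `CO[C:8](C)=[CH2:3].C[C:1](=[O:9])[O:2][OH:7]>>CO[C@@:8]1(C)[CH2:3][O:7]1.C[C:1]([OH:9])=[O:2]` settles on C8, which carries a methoxy group and a methyl group. The step drawn here, read from left to right, is an epoxidation of an alkene by a peracid (the Prilezhaev reaction). Partner A is `[CH2:3]=[C:8](C)OC`, which bears C3 and C8, and partner B is `C[C:1](=[O:9])[O:2][OH:7]`, which bears C1, O2, H7, O7 and O9. The double bond joins C3, a methylene end, to C8. In the peracid the chain runs from C1 through O2 to O7, O9 is the carbonyl oxygen on C1, and H7 sits on O7. Three bonds must form, C3-O7, C8-O7 and H7-O9, and two must break, O7-H7 and O7-O2. The product `CO[C@@]1(C)CO1` holds a three-membered ring with one oxygen in it.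

The forecaster reasoned that both groups on C8 pushed electron density into the double bond. It reasoned that the lone pair of the methoxy oxygen made partner A a much better nucleophile than a simple hydrocarbon alkene. The forecaster pictured partner B as an electrophilic oxygen donor. It thought the electrons of the alkene would feed into the breaking peroxide bond. The barrier should therefore be reduced against that of an unsubstituted alkene. The saddle point should also come earlier for the same reason. The forecaster expected less stretching of O7-O2 to be needed before the new carbon-oxygen bonds gained enough strength. It expected H7 to be still largely on O7 at the crossing. The forecaster concluded that the H7-O9 contact would be long and not yet formed. It judged that all this marked an early transition state.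

The calculation takes up these questions in turn, beginning with the peroxide bond. This bond comes in with O7-O2 measuring 1.43 Å at the reactant end of the path, and the saddle point has O7-O2 measuring 1.83 Å at the transition state. The forecast of 1.82 Å for O7-O2 was 0.01 Å too short, which counts as a hit. Around the proton, the optimised structure has O7-H7 measuring 1.00 Å and H7-O9 measuring 1.67 Å. The forecast of 1.62 Å for H7-O9 was 0.05 Å too short, which counts as a hit. For the two bonds from the alkene carbons to O7, C3-O7 at the transition state, 2.02 Å, is shorter than C8-O7, 2.42 Å.

How far has each bond come at the saddle point? For this question, the bond orders are of Wiberg's kind, in the IAO basis and the charges are IAO charges, at B3LYP-D3(BJ)/def2-SVP. O7-O2 stands at 47% of its change in bond order at the transition state, and C3-O7 stands at 38% of its change in bond order. C8-O7 stands at 13% of its change in bond order, and H7-O9 stands at 12% of its change in bond order. O7-H7 stands at 6% of its change in bond order, and on average the several forming and breaking bonds stand at 23% of their change in bond order. The blind forecast that the transition state would be early holds: this is an early transition state. Along the path the bonds change in one stage. On the proton's passage, along the path H7-O9 and O7-H7 change together. At the same point on the path, partner A has given up 0.38 e of charge at the transition state, and partner B has taken up 0.38 e of charge at the transition state. For the frontier orbitals of the two molecules, the gap from the HOMO of partner B to the LUMO of partner A at B3LYP-D3(BJ)/def2-SVP, 8.8 eV, is larger than the gap from the HOMO of partner A to the LUMO of partner B at B3LYP-D3(BJ)/def2-SVP, 5.7 eV.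

Energy comes next. Energies are given in electronic energy with zero-point energy at ωB97M-V/def2-TZVP//B3LYP-D3(BJ)/def2-SVP in the gas phase, unless something else is named, and a barrier is counted from the separated molecules. For the step as a whole, the calculation gives a -48.0 kcal/mol reaction energy in electronic energy with zero-point energy between the separate, relaxed molecules of the two sides at ωB97M-V/def2-TZVP//B3LYP-D3(BJ)/def2-SVP in the gas phase. On the cost of reshaping the two molecules, the electronic distortion energy of partner B at B3LYP-D3(BJ)/def2-SVP in the gas phase, 25.8 kcal/mol, is larger than that of partner A, 2.5 kcal/mol. The 2.5 kcal/mol of electronic energy to distort partner A, the 25.8 kcal/mol of electronic energy to distort partner B and the electronic interaction energy of -20.9 kcal/mol between them add up to the barrier of 7.4 kcal/mol in electronic energy above the separated molecules at B3LYP-D3(BJ)/def2-SVP in the gas phase. The barrier itself remains to be set out across the methods. The barrier in electronic energy with zero-point energy above the separated molecules in the gas phase, always with the saddle point and the minima on both sides as optimised at B3LYP-D3(BJ)/def2-SVP, comes to 7.4 kcal/mol at B3LYP-D3(BJ)/def2-SVP, 20.5 kcal/mol at M06-2X/6-311+G(d,p), 13.1 kcal/mol at PBE0-D3(BJ)/def2-TZVP, 16.0 kcal/mol at ωB97X-D/6-311+G(d,p) and 19.8 kcal/mol at ωB97M-V/def2-TZVP. The blind forecast of 11.0 kcal/mol for the barrier in electronic energy with zero-point energy above the separated molecules at ωB97M-V/def2-TZVP//B3LYP-D3(BJ)/def2-SVP in the gas phase was 8.8 kcal/mol too low.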